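`c1cc([C@@H:4]2[CH:7]=[CH:6][CH2:3][N:8]=[N:1]2)co1>>c1cc(/[CH:4]=[CH:7]\[CH:6]=[CH2:3])co1.[N:1]#[N:8]`

`C1CCC([C@@H:4]2[CH:7]=[CH:6][CH2:3][N:8]=[N:1]2)C1>>C1CCC(/[CH:4]=[CH:7]\[CH:6]=[CH2:3])C1.[N:1]#[N:8]`

The pair shown is made of two reactions of a single class: each time, from left to right as drawn, a retro-Diels-Alder loss of dinitrogen from a 3,6-dihydropyridazine to a diene.

The single change between the two structures is the group on C4: a 3-furyl group in the 3-furyl member, a cyclopentyl group in the cyclopentyl member. Both groups are five-membered rings bonded through a ring carbon; the 3-furyl ring holds one oxygen atom, and the cyclopentyl ring consists of five carbon atoms. The left-hand side of each member is one molecule, a six-membered ring with two nitrogen atoms. Its ring atoms run C4, C7, C6, C3, N8, N1. The right-hand side is two molecules: an open-chain diene built on C4, C7, C6 and C3, and dinitrogen, made of N1 and N8. In both members C4-N1 breaks and C3-N8 breaks. C4-C7 rises to a double bond, C6-C3 rises to a double bond, N8-N1 rises to a triple bond, and C7-C6 drops to a single bond. On the left-hand side the group stands directly on C4, an atom whose bonds change, and C3 lies opposite C4 in the ring. On the right-hand side the group stands on C4 at one end of the diene chain, and C3 forms the other end.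

The four reaction energies are electronic energies, computed for the gas phase; both reaction energies are defined alike: the difference between the separate, relaxed molecules of the two sides, with the left-hand side subtracted; two reaction energies within 1.0 kcal/mol of each other are too close to call; otherwise the more negative one is named as the lower; the same structures, those optimised at B3LYP-D3(BJ)/def2-SVP, are used at both levels.

The 3-furyl member has a reaction energy of -36.5 kcal/mol at B3LYP-D3(BJ)/def2-SVP, the cyclopentyl member one of -32.3 kcal/mol; the difference comes to 4.2 kcal/mol, and the lower value belongs to the 3-furyl member.

The 3-furyl member's reaction energy at ωB97M-V/def2-TZVP amounts to -39.5 kcal/mol, the cyclopentyl member's to -36.8 kcal/mol: the 3-furyl member is lower in reaction energy by 2.7 kcal/mol.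

Run the cyclopentyl member's reaction forwards and the 3-furyl member's backwards, on paper: the energy of that exchange is the cyclopentyl member's reaction energy less the 3-furyl member's.

Between B3LYP-D3(BJ)/def2-SVP and ωB97M-V/def2-TZVP the shifts in reaction energy are -3.0 kcal/mol for the 3-furyl member, -4.5 kcal/mol for the cyclopentyl member; the difference was +4.2 kcal/mol and becomes +2.7 kcal/mol: a change of 1.5 kcal/mol.

For 315 counted pairs from 253 reactions of the class, one reaction energy shifts by 4.5 kcal/mol and a pair's difference by 0.5 kcal/mol (median sizes); in eight pairs out of ten the difference changes by 1.2 kcal/mol at most; a lower member can be named at B3LYP-D3(BJ)/def2-SVP in 240 pairs: at ωB97M-V/def2-TZVP the same member is lower in 201, the other in none, and the call is too close in 39; the pairs counted for the class include this pair.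

If a pair is a new one of this class, estimate the difference at ωB97M-V/def2-TZVP by the one at B3LYP-D3(BJ)/def2-SVP; eight times out of ten the two lie within 1.2 kcal/mol; in 201 of the 240 ranked pairs the lower member stays the same; single reaction energies are shifted at least twice as much, 4.5 kcal/mol against 0.5 kcal/mol in the median; agreement between the two settings is counted; the accuracy of either level is a separate matter.

This pair: a change of 1.5 kcal/mol in the difference, outside the 1.2 kcal/mol that covers eight pairs in ten; at B3LYP-D3(BJ)/def2-SVP as at ωB97M-V/def2-TZVP, the lower reaction energy belongs to the 3-furyl member.

How often such an estimate holds was counted on some computed cases of the class; for further cases it may hold less often.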